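`Fc1ccc([C:5]2=[C:7](F)[C:1](=[O:3])[C:4](=[O:2])[O:10]2)cc1>>[O+:2]#[C-:4].Fc1ccc([C:5](=[O:10])[C:7](F)=[C:1]=[O:3])cc1`

`Fc1ccccc1[C:5]1=[C:7](F)[C:1](=[O:3])[C:4](=[O:2])[O:10]1>>[O+:2]#[C-:4].Fc1ccccc1[C:5](=[O:10])[C:7](F)=[C:1]=[O:3]`

One class holds both reactions shown: taken from left to right as drawn, either one is a loss of carbon monoxide from a furan-2,3-dione to an alpha-oxoketene.

Both reactions share one core and one set of bond changes, and the 4-fluorophenyl member and the 2-fluorophenyl member differ in a single group. The left-hand side of each is one molecule, a five-membered ring closed by O10, C4, C1, C7 and C5, with the carbonyl oxygens O2 on C4 and O3 on C1, a fluorine on C7 and the fluorophenyl group on C5. The right-hand side of each is two molecules: carbon monoxide, made up of C4 and O2, and an open chain in which the carbonyl carbon C5, bearing O10, is joined through the fluorine-bearing C7 to the ketene unit of C1 and O3.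

O10-C4 breaks and C4-C1 breaks, which opens the ring and separates C4 and O2 from the rest. O10-C5 rises to a double bond, C1-C7 rises to a double bond, and C7-C5 drops to a single bond. C4-O2, a double bond on the left-hand side, is the triple bond of carbon monoxide on the right-hand side.

The one group changed is the fluorophenyl group. On both sides it is bonded through a ring carbon to C5, an atom whose bonds change. The fluorine that differs stands on the phenyl ring, off the atoms whose bonds change: para to the ring carbon bonded to C5 in the 4-fluorophenyl member, ortho to it in the 2-fluorophenyl member.

Two reaction energies within 1.0 kcal/mol of each other are too close to call; otherwise the more negative one is named as the lower; structures are not part of the comparison: reactants and products are those optimised at B3LYP-D3(BJ)/def2-SVP for both levels; the reaction energies compared are electronic ones, for the gas phase; one definition serves both members: right-hand side less left-hand side, taken between the separate, relaxed molecules of the two sides.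

At B3LYP-D3(BJ)/def2-SVP the reaction energy of the 4-fluorophenyl member is 31.2 kcal/mol and that of the 2-fluorophenyl member 30.5 kcal/mol: too close to call, the difference being 0.7 kcal/mol.

At B3LYP-D3(BJ)/def2-TZVP, 25.1 kcal/mol is computed as the reaction energy of the 4-fluorophenyl member, 23.8 kcal/mol as that of the 2-fluorophenyl member; the two differ by 1.3 kcal/mol, with the 2-fluorophenyl member the lower.

On paper, the 2-fluorophenyl member's reaction forwards and the 4-fluorophenyl member's backwards add up to an exchange, whose energy is the 2-fluorophenyl member's reaction energy less the 4-fluorophenyl member's.

Between B3LYP-D3(BJ)/def2-SVP and B3LYP-D3(BJ)/def2-TZVP the shifts in reaction energy are -6.1 kcal/mol for the 4-fluorophenyl member, -6.7 kcal/mol for the 2-fluorophenyl member; the difference was -0.7 kcal/mol and becomes -1.3 kcal/mol: a change of 0.6 kcal/mol.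

From 284 reactions of this class 391 pairs were formed and counted: 0.3 kcal/mol is the median size of a difference's change, 6.5 kcal/mol that of a reaction energy's shift; in eight pairs out of ten the change is 0.7 kcal/mol or less; for the 231 pairs that can be ranked at B3LYP-D3(BJ)/def2-SVP, the ranking at B3LYP-D3(BJ)/def2-TZVP is the same in 220, reversed in none and too close to call in 11; the pairs counted for the class include this pair.

If a pair is a new one of this class, estimate the difference at B3LYP-D3(BJ)/def2-TZVP by the one at B3LYP-D3(BJ)/def2-SVP; eight times out of ten the two lie within 0.7 kcal/mol; the lower member stays the lower in 220 of 231 pairs that can be ranked; single reaction energies are shifted at least twice as much, 6.5 kcal/mol against 0.3 kcal/mol in the median; the 0.7 kcal/mol reflects how the differences scatter, not how accurate either level is.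

For this pair the rule is off by 0.6 kcal/mol, a miss within the 0.7 kcal/mol that covers eight pairs in ten; and a ranking is possible at B3LYP-D3(BJ)/def2-TZVP (the 2-fluorophenyl member lower) but not at B3LYP-D3(BJ)/def2-SVP.

How often such an estimate holds was counted on some computed cases of the class; for further cases it may hold less often.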